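`[C@@H]1(CC(O)=NN1Cc1cc(ccc1)C(=O)O)[CH:1][NH2:2].O(C)C(=O)[CH:8]=[CH2:6]`

What barrier and what C1-C6 length at the saddle point belong to the step `[C@@H]1(CC(O)=NN1Cc1cc(ccc1)C(=O)O)[CH:1][NH2:2].O(C)C(=O)[CH:8]=[CH2:6]>>OC(c1cccc(CN2[C@H](CC(=N2)O)[C@H:1]([CH2:6][CH:8]C(=O)OC)[NH2:2])c1)=O`?

The forecaster reasoned that the radical at C1 would attack the unsubstituted terminal carbon C6 of the acrylate. The drawing shows an addition of a carbon radical to an alkene bearing an acceptor group. The forecaster thought that the lone pair of the amino nitrogen would donate into the singly occupied orbital at C1. That donation should make the radical strongly nucleophilic and should raise its orbital energy. The acrylate should be a good electron-poor partner. The forecaster expected polar charge transfer into the alkene to stabilise the transition state. It judged that trading a pi bond for a sigma bond would make the step clearly exothermic. The new radical at C8 should also gain delocalisation into the ester carbonyl. The transition state should therefore come early. The forecaster thought that the ring on C1 would impede attack at the open terminal carbon only slightly. It then reasoned that the free energy barrier would exceed the intrinsic electronic one. Some binding between the partners should be given up at the ordered transition state. The forecaster argued that soft modes would be lost as the new bond tightened, and that this would add to the free energy cost. It concluded that an early transition state would leave C1-C6 long.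

Values are gas-phase free energy (Grimme's treatment of low modes, at 298 K and 1 atm), measured from the partners' complex. A neural network potential named OrbMol v2 provided both energies and geometries.

The calculation arrives at a 9.1 kcal/mol barrier. The blind guess of 8.0 kcal/mol for the barrier lay 1.1 kcal/mol too low. For the energy of the step as a whole, it returns a -14.2 kcal/mol reaction energy between the minima at either end. A single conformer and arrangement of the partners was followed, and a lower one is not ruled out.

Now the geometry. In the acrylate C6 and C8 are joined by a double bond, which drops to a single bond in the product. The optimised structures have C6-C8 at 1.32 Å at the path's reactant end, C6-C8 at 1.37 Å at the saddle and C6-C8 at 1.49 Å at the path's end. The bond between the amino nitrogen and its carbon appears as N2-C1 at 1.38 Å at the path's reactant end, N2-C1 at 1.37 Å in the transition structure and N2-C1 at 1.46 Å at the path's product end. The bond that forms joins C1 to C6. The computed geometries show C1-C6 of length 1.54 Å at the end of the path and C1-C6 at 2.25 Å in the transition structure. The forecast of 2.30 Å for C1-C6 lay 0.05 Å too long. The potential was fitted to ωB97M-V with def2-TZVPD.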